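The oxazol-2-yl member: `C[Se@@:4](=[O:2])[CH2:6][CH2:3]c1ncco1>>C[Se:4][OH:2].c1coc([CH:3]=[CH2:6])n1`

The acetamido member: `CC(=O)N[CH2:3][CH2:6][Se@@:4](C)=[O:2]>>CC(=O)N[CH:3]=[CH2:6].C[Se:4][OH:2]`

Taken from left to right as drawn, each of the two reactions is a selenoxide syn elimination.

The one change between the two structures is the group on C3: the oxazol-2-yl member has an oxazole ring joined to C3 through the ring carbon between nitrogen and oxygen, and the acetamido member has the nitrogen of an acetamide joined to C3. On the left-hand side of each reaction stands a single molecule, a chain in which C3, bearing H3 and the group, is bonded to C6, and C6 is bonded to Se4; Se4 bears a methyl group and O2. On the right-hand side stand two separate molecules. One is a small selenium compound in which the methyl-bearing Se4 is bonded to O2 and O2 to the former H3. The other is an alkene. In both reactions the right-hand side has a new H3-O2 bond, and C3-C6 rises to a double bond. The H3-C3 and C6-Se4 bonds are gone, and Se4-O2, drawn double on the left-hand side, is drawn single on the right-hand side. On each side the changed group sits on C3, itself an atom whose bonds change: on the left-hand side C3 is the carbon holding H3, two bonds from Se4; on the right-hand side it is one end of the new double bond.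

Lower means further towards the negative; at 1.0 kcal/mol or less apart, two reaction energies are too close to call; right-hand side less left-hand side, taken between the separate, relaxed molecules of the two sides: that is either member's reaction energy; reactants and products keep their gas-phase structures, and the solvent model is applied to these in a single-point calculation; the reaction energies compared are electronic ones, from the single level B3LYP-D3(BJ)/def2-SVP. In the gas phase the reaction energy of the oxazol-2-yl member is 0.5 kcal/mol and that of the acetamido member 0.1 kcal/mol, 0.4 kcal/mol from each other: no lower member is named. Taken in a conductor-like polarizable continuum model of acetonitrile, the reaction energy is 2.0 kcal/mol in the oxazol-2-yl member's case and 0.4 kcal/mol in the acetamido member's: the acetamido member is lower in reaction energy by 1.6 kcal/mol. The acetamido member's reaction energy less the oxazol-2-yl member's equals the energy of an exchange on paper, in which the acetamido member's reaction runs forwards and the oxazol-2-yl member's backwards. The shifts from the gas phase to the conductor-like model of acetonitrile are +1.5 kcal/mol (the oxazol-2-yl member) and +0.3 kcal/mol (the acetamido member); that takes the difference from -0.4 kcal/mol to -1.6 kcal/mol: a change of 1.2 kcal/mol. From 71 reactions of this class 67 pairs were formed and counted: the median sizes are 1.1 kcal/mol for the shift of a reaction energy and 1.1 kcal/mol for the change of a difference; in eight pairs out of ten the change stays at 1.7 kcal/mol or less; a lower member is named in the gas phase in 49 pairs; in the conductor-like model of acetonitrile that member stays lower in 40, gives way in none, and the call is too close in 9; this pair is one of the pairs counted for the class. Looking ahead to the next pair of this class, the difference in the gas phase serves as the estimate in the conductor-like model of acetonitrile, to within 1.7 kcal/mol eight times out of ten; the ranking is kept in 40 of 49 ranked pairs; in this class one reaction energy alone shifts no more than a difference changes: 1.1 kcal/mol against 1.1 kcal/mol in the median; whether the continuum model is right in itself, these counts do not say. Held against that rule, this pair's difference changes by 1.2 kcal/mol, within the rule's 1.7 kcal/mol; no ranking can be given in the gas phase; in the conductor-like model of acetonitrile the acetamido member is the lower.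

How often such an estimate holds was counted on some computed cases of the class; for further cases it may hold less often.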